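`c1ccc(C[SiH2:7][CH2:3][C:2]#[N:6])cc1`

Silicon Si7 carries a benzyl group and two hydrogens, and its fourth bond goes to the methylene carbon C3. That same carbon bears the cyano group, with C2 triple-bonded to N6. The benzyl group stands on silicon, and none of its bonds appears among those that change.

What changes as drawn? The step is `c1ccc(C[SiH2:7][CH2:3][C:2]#[N:6])cc1>>c1ccc(C[SiH2:7][N:6]=[C:2]=[CH2:3])cc1`. Si7-C3 breaks and Si7-N6 forms. C3-C2 rises to a double bond, and C2-N6 goes from a triple to a double bond.

The step drawn here, read from left to right, is a 1,3 shift of silicon from carbon to nitrogen in alpha-silyl nitriles.

What should such a step cost? The forecaster pictured silicon bridging C3 and N6 at the saddle point. It reasoned that longer bonds and low-lying orbitals would let silicon sit between two partners. The forecaster expected a cost from bending the nitrogen lone pair toward silicon and from partly breaking the cyano triple bond. The barrier should stay under the cost of homolytic cleavage.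

And where should the product lie? The forecaster judged the silicon-nitrogen bond to be stronger than the silicon-carbon bond. That gain should partially offset the preference of the framework for the nitrile over the ketenimine. The forecaster concluded that the ketenimine should lie above the nitrile.

How high is the saddle point, then? Energies are given in electronic energy at ωB97M-V/def2-TZVP//B3LYP-D3(BJ)/def2-SVP in the gas phase and a barrier is counted from the reactant at its lowest located minimum, unless something else is named. The calculation finds a barrier that comes to 54.1 kcal/mol in electronic energy above the reactant at its lowest located minimum at ωB97M-V/def2-TZVP//B3LYP-D3(BJ)/def2-SVP in the gas phase. The blind forecast of 37.0 kcal/mol for the barrier in electronic energy above the reactant at its lowest located minimum at ωB97M-V/def2-TZVP//B3LYP-D3(BJ)/def2-SVP in the gas phase lies 17.1 kcal/mol under the calculated value.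

What happens to that barrier in other kinds of energy? Zero-point energy comes first, with a barrier that comes to 52.5 kcal/mol in electronic energy with zero-point energy above the reactant at its lowest located minimum at ωB97M-V/def2-TZVP//B3LYP-D3(BJ)/def2-SVP in the gas phase. Enthalpy is next and shows a barrier that comes to 52.3 kcal/mol in enthalpy above the reactant at its lowest located minimum at ωB97M-V/def2-TZVP//B3LYP-D3(BJ)/def2-SVP in the gas phase. Harmonic free energy brings a barrier that comes to 53.0 kcal/mol in free energy (harmonic, 1 atm) above the reactant at its lowest located minimum at ωB97M-V/def2-TZVP//B3LYP-D3(BJ)/def2-SVP in the gas phase. The treatment of low modes then yields a barrier that comes to 52.9 kcal/mol in free energy (low modes after Grimme, 1 atm) above the reactant at its lowest located minimum at ωB97M-V/def2-TZVP//B3LYP-D3(BJ)/def2-SVP in the gas phase. The standard state is the reference concentration or pressure at which each species is taken to stand when a free energy is quoted, for a dissolved species a fixed concentration. The harmonic treatment on that footing shows a barrier that comes to 53.0 kcal/mol in free energy (harmonic, 1 M) above the reactant at its lowest located minimum at ωB97M-V/def2-TZVP//B3LYP-D3(BJ)/def2-SVP in the gas phase. The low-mode treatment on the same footing has a barrier that comes to 52.9 kcal/mol in free energy (low modes after Grimme, 1 M) above the reactant at its lowest located minimum at ωB97M-V/def2-TZVP//B3LYP-D3(BJ)/def2-SVP in the gas phase.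

How far does the barrier move on the same geometries when the method changes? With the saddle point and the minima on both sides kept as optimised at B3LYP-D3(BJ)/def2-SVP, the barrier in electronic energy above the reactant at its lowest located minimum in the gas phase comes to 56.7 kcal/mol at B3LYP-D3(BJ)/def2-SVP, 56.3 kcal/mol at M06-2X/6-311+G(d,p), 59.0 kcal/mol at ωB97X-D/6-311+G(d,p), 59.2 kcal/mol at ωB97X-D/def2-SVP and 54.1 kcal/mol at ωB97M-V/def2-TZVP. From B3LYP-D3(BJ)/def2-SVP to M06-2X/6-311+G(d,p)//B3LYP-D3(BJ)/def2-SVP the barrier, counted from the reactant at its lowest located minimum, moves by 0.4 kcal/mol: the two values count as about the same; both barriers are in electronic energy in the gas phase. From B3LYP-D3(BJ)/def2-SVP to ωB97X-D/6-311+G(d,p)//B3LYP-D3(BJ)/def2-SVP the barrier, counted from the reactant at its lowest located minimum, rises by 2.3 kcal/mol; both barriers are in electronic energy in the gas phase. From B3LYP-D3(BJ)/def2-SVP to ωB97X-D/def2-SVP//B3LYP-D3(BJ)/def2-SVP the barrier, counted from the reactant at its lowest located minimum, rises by 2.5 kcal/mol; both barriers are in electronic energy in the gas phase.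

Where does the step lead? The step has a reaction energy of 10.7 kcal/mol in electronic energy between the minima at the two ends of the path at ωB97M-V/def2-TZVP//B3LYP-D3(BJ)/def2-SVP in the gas phase. The two species show a reaction energy of 10.7 kcal/mol in electronic energy between the reactant and the product, each at its lowest located minimum at ωB97M-V/def2-TZVP//B3LYP-D3(BJ)/def2-SVP in the gas phase. The path carries a reaction energy of 9.2 kcal/mol in electronic energy between the minima at the two ends of the path at B3LYP-D3(BJ)/def2-SVP in the gas phase. The blind forecast of 10.0 kcal/mol for the reaction energy in electronic energy between the reactant and the product, each at its lowest located minimum at ωB97M-V/def2-TZVP//B3LYP-D3(BJ)/def2-SVP in the gas phase lies 0.7 kcal/mol under the calculated value and counts as a hit.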